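Which bonds have to be made and broken in `c1coc([C:6](/[CH:2]=[CH:4]/CCC[CH:9]=[CH2:1])=[CH2:8])n1>>c1coc([C:6]2=[CH:2][C@@H:4]3CCC[C@H:9]3[CH2:1][CH2:8]2)n1`? C4-C9 forms and C8-C1 forms, and no atom loses its link to a neighbour as drawn. C4-C2, C6-C8 and C9-C1 each drop to a single bond, and C2-C6 rises to a double bond.

Where do these atoms sit in the reactant? C8 is the methylene end of a double bond, and C6, at the other end of that bond, bears the oxazole ring through the ring carbon between oxygen and nitrogen. C6 is joined by a single bond to C2, and C2 is doubly bonded to C4, so C8, C6, C2 and C4 make a run of four carbons with two double bonds: a diene.

What does the diene meet? C9 and C1 are the two carbons of a terminal double bond, with C1 as its methylene end. Three methylene groups link C4 to C9, so both reacting units belong to one molecule.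

What does the product look like? The new bonds join the diene's ends, C4 and C8, to C9 and C1. A six-membered ring closes through C6, C2, C4, C9, C1 and C8. The three methylene groups, C4 and C9 make up a five-membered ring that shares C4-C9 with the six-membered ring. C6 still bears the oxazole ring, and its double bond now runs to C2. C4 and C9 are stereocentres in the product as drawn.

How high is the barrier for this step?

Energies are electronic, at B3LYP-D3(BJ)/def2-SVP; the barrier is counted from the minimum at the reactant end of the path; each number in a solvent rests on single points at the gas-phase geometries and is set against the gas phase; 0.5 kcal/mol or less counts as about the same.

The calculation finds a barrier of 18.4 kcal/mol in the gas phase.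

For acetonitrile, the conductor-like model lowers the barrier by 0.3 kcal/mol; SMD lowers it by 0.7 kcal/mol: the first counts as about the same as in the gas phase.

For toluene, the conductor-like model lowers the barrier by 0.1 kcal/mol; SMD lowers it by 0.4 kcal/mol: both count as about the same as in the gas phase.

Acetonitrile and toluene leave the barrier about where the other does, 0.2 kcal/mol apart, both in the conductor-like model.

By charge is meant the IAO charge.

The labelled atoms are the four diene carbons C8, C6, C2 and C4 and the two carbons C9 and C1 of the terminal double bond; at them C4-C9 and C8-C1 form, C4-C2, C6-C8 and C9-C1 drop to single bonds, and C2-C6 rises to a double bond.

At the transition state the labelled atoms bear about as much charge, signs aside, as at the reactant end of the path.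

Take 100 steps computed alike whose labelled atoms bear about as much charge, signs aside, at the transition state: acetonitrile in the conductor-like model lowers the barrier in 47 of them, leaves it about the same in 35 and raises it in 18; this step is among the 35 with about the same barrier; in SMD acetonitrile lowers this step's barrier.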